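I start at the reactant end of the path, before any bond has started to change. The step as drawn is `N#Cc1ccc([C@@H:6]2[CH:5]=[CH:9][CH2:4]2)cc1>>N#Cc1ccc(/[CH:6]=[CH:5]/[CH:9]=[CH2:4])cc1`. As drawn, from left to right, this step is an electrocyclic ring opening of a cyclobutene.

At this end the molecule is a carbocycle with four carbons in its ring. Walking round it, C6 is joined to C5, C5 is double-bonded to C9, C9 is joined to C4, and C4 closes back onto C6. The ring therefore holds one double bond, C5-C9, and C6-C4 is the ring bond that touches neither alkene carbon.

Now the groups. C6 is the one substituted ring carbon. It carries one hydrogen and an aryl group, a benzene ring with a cyano group para to C6, and the drawing gives C6 a defined configuration. C5 and C9 carry one hydrogen each. C4 is a methylene carbon with two hydrogens. The aryl group therefore sits directly on a reacting atom, and C6-C4 and C6-C5 both start from that atom. The cyano group stands on the benzene ring, on the carbon para to the one attached to C6, and no reacting atom carries it directly.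

At the other end the same four carbons form an open chain, running C6, C5, C9, C4. Reading the change off the two drawings, C6-C4 breaks, and that opens the ring. One bond breaks here and none forms between atoms that were apart. C6-C5 rises to a double bond. C9-C4 rises to a double bond. C5-C9 drops to a single bond. The product is a diene, with C5-C9 as the link between its two double bonds. No hydrogen moves: each of the four carbons keeps the hydrogens it started with. The aryl group stays on C6, which is now an alkene carbon, and C4 is now the methylene end of the chain. The stereocentre at C6 is gone, and the product is drawn with C6-C5 trans, the aryl group and C9 on opposite sides of that double bond.

How far a bond has come means the share that it has made of its change in Wiberg bond order between the path's two ends; energies are electronic, at B3LYP-D3(BJ)/def2-SVP, in the gas phase, counted from the minimum at the reactant end of the path. This step's barrier is 27.6 kcal/mol and its reaction energy -13.4 kcal/mol. At the saddle point C6-C4 measures 2.15 Å (bond order 0.57). There the breaking bond has come 45% of its way; in its class, 210 steps computed alike, the median is 45% and eight of ten lie between 41% and 49%: this step lies inside that span. Of these steps the half with a reaction energy of -9.5 kcal/mol or under has its saddle points at a median of 46%, the other half at 43%: 3 points apart, the more downhill half the further along, but step by step no tie bears it out (a correlation of +0.08 between reaction energy and progress): in this class the two halves do not part clearly; this step is of the more downhill half. Three classes, computed alike and ordered by their median reaction energies, each with that median and, behind it, the median of how far the bonds have come at its saddle points: 118 steps of the kind a 1,3-dipolar cycloaddition of a nitrile oxide to an alkyne: -76.2 kcal/mol, 18%; 32 steps of the kind a cycloreversion of a primary ozonide to a carbonyl oxide and a carbonyl compound: -10.1 kcal/mol, 54%; this step's own class, 210 steps: -9.5 kcal/mol, 45%. A next step of this step's class has 4 points to allow for around the class's median: eight of ten or more of its steps keep within that.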